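One bond has to be made and one broken in `CCO[C@@H](C)[CH:3]=[O+:6][BH-:8](C)C>>CCO[C@@H](C)[CH2:3][O:6][B:8](C)C`: H8-C3 forms and B8-H8 breaks. The step drawn here, read from left to right, is a hydride shift from boron to carbon in the Lewis adduct of a borane and a carbonyl compound. The left side is a single species in which the aldehyde oxygen O6 is bonded to both C3 and B8. O6 carries a formal positive charge and B8 a formal negative charge. B8 has four substituents: O6, H8 and two methyl groups. C3 is joined to O6 by a double bond and carries one unnamed hydrogen. The third neighbour of C3 is a stereocentre, which bears a methyl group, a hydrogen and an ethoxy group, so the ethoxy oxygen stands two bonds away from C3. Neither structure as drawn contains a ring.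

H8 starts on B8 and ends on C3. These two atoms are both attached to O6, so the hydrogen goes from one neighbour of O6 to the other. On the right, C3 bears the former H8 beside its unnamed hydrogen and has become a methylene group between O6 and the stereocentre. C3-O6 drops to a single bond. O6 stays attached to B8, and B8 now has three substituents: O6 and the two methyl groups. The number of neighbours thus shifts by one at each reacting atom, from three to four at C3 and from four to three at B8. Neither O6 nor B8 carries a formal charge in the product, and the species is neutral overall on both sides of the arrow. The stereocentre is drawn with the same configuration on both sides, and none of its bonds is made or broken. The ethyl group and the two methyl groups on boron also stand unchanged as drawn. The product is an open chain in which the ethoxy-bearing carbon is joined to C3, C3 to O6 and O6 to B8.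

How far a bond has come means the share that it has made of its change in Wiberg bond order between the path's two ends; energies are electronic, at B3LYP-D3(BJ)/def2-SVP, in the gas phase, counted from the minimum at the reactant end of the path. The step has a barrier of 11.6 kcal/mol and a reaction energy of -48.6 kcal/mol. At the saddle point H8-C3 measures 1.95 Å (bond order 0.09) and B8-H8 measures 1.25 Å (bond order 0.81). The 238 steps of its class, computed alike, have a median of 9% for how far the two forming and breaking bonds have come at the saddle point, and eight of ten lie between 5% and 13%; here it is 12% on the mean: this step lies at the upper edge of that span, within a point of its end. Up to a reaction energy of -37.7 kcal/mol, their median, these steps make up the more downhill half, with saddle points at a median of 11%; the other half at 8%: 3 points apart, the more downhill half the further along, but step by step the tie is weak (a correlation of -0.25 between reaction energy and progress; short of -0.50): in this class the two halves do not part clearly; this step is of the more downhill half. Beside two other classes computed alike, from the most downhill on, each with its median reaction energy and the median of how far the bonds have come at its saddle points: this step's own class, 238 steps: -37.7 kcal/mol, 9%; 66 steps of the kind a 1,3-dipolar cycloaddition of a nitrile sulfide to a carbonyl group: -23.5 kcal/mol, 32%; 709 steps of the kind an electrocyclic ring opening of a cyclobutenone to a vinylketene: -1.0 kcal/mol, 59%. A next step of this step's class has 4 points to allow for around the class's median: eight of ten or more of its steps keep within that. At the more reliable ωB97M-V/def2-TZVP the median reaction energy for the 1,3-dipolar cycloaddition of a nitrile sulfide to a carbonyl group would be about -36 kcal/mol in place of -23.5 kcal/mol.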